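The groups at the reacting atoms can be read off the reaction as drawn: `C[Se@:6](=[O:8])[CH2:5][CH2:4]C1CC1>>C[Se:6][OH:8].C1CC1[CH:4]=[CH2:5]`. As drawn, from left to right, this step is a selenoxide syn elimination.

In the reactant `C[Se@:6](=[O:8])[CH2:5][CH2:4]C1CC1`, Se6 bears a methyl group, the oxygen atom O8 and the carbon C5. The reactant is drawn with a defined configuration at selenium, and that is its one stereocentre. C5 is a methylene group, with two hydrogens besides its bonds to Se6 and C4. Its neighbour C4 also carries two hydrogens, one of them H4, and its remaining bond goes to a cyclopropyl group. The cyclopropyl ring holds three carbon atoms, and none of its bonds stands on the list of those that change. C4 carries no heteroatom of its own, whereas C5 is bonded directly to selenium. O8 is bonded to selenium alone and is drawn with a double bond to it. No atom carries a formal charge in any of the three structures.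

The one reactant gives two products. The first, `C[Se:6][OH:8]`, holds Se6, its methyl group, O8 and H4. The second, `[CH2:5]=[CH:4]C1CC1`, holds C4, C5 and the cyclopropyl group. Reading across the arrow, H4 leaves C4 and ends on O8. The H4-O8 bond forms, giving a hydroxyl group on selenium. The H4-C4 bond breaks, and the C5-Se6 bond breaks, which separates the carbon chain from selenium. C4-C5 rises to a double bond. Three bonds are thus made or broken, one new and two lost, while C4-C5 and Se6-O8 change their order. In the product O8 stands on Se6 through a single bond as drawn, and selenium then has two substituents, the methyl group and the hydroxyl group. C5 ends as the terminal methylene group of the new double bond, still with its two hydrogens. C4 ends with one hydrogen, the one other than H4. The methyl group stays on Se6 throughout, and the cyclopropyl group stays on C4.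

How far a bond has come means the share that it has made of its change in Wiberg bond order between the path's two ends; energies are electronic, at B3LYP-D3(BJ)/def2-SVP, in the gas phase, counted from the minimum at the reactant end of the path. 19.5 kcal/mol is the barrier, -5.5 kcal/mol the reaction energy. The saddle point has H4-O8 at 1.30 Å (bond order 0.40), H4-C4 at 1.32 Å (bond order 0.49) and C5-Se6 at 2.49 Å (bond order 0.46). On the mean the three forming and breaking bonds have come 48% of their way at the saddle point; the 73 steps of its class computed alike show a median of 46%, eight of ten between 44% and 48%: this step lies at the upper edge of that span, within a point of its end. These steps split at their median reaction energy, -6.7 kcal/mol: the more downhill half has its saddle points at a median of 46%, the other half at 47%: within a point of each other: in this class the two halves do not part; this step is of the less downhill half. Three classes computed alike, in the order of their median reaction energies, each with that median and with the median of how far the bonds have come at its saddle points: a [4+2] cycloaddition of an alpha-oxoketene with an alkyne to a 4H-pyran-4-one, 244 steps: -58.4 kcal/mol, 24%; an uncatalysed four-centre hydrosilylation of an imine, 44 steps: -28.9 kcal/mol, 46%; this step's class, 73 steps: -6.7 kcal/mol, 46%. On a next step of this step's class allow for 2 points to either side of the class's median: eight of ten or more of its steps lie within that. This step's barrier is better taken from ωB97M-V/def2-TZVP, which on the same geometries gives 27.3 kcal/mol.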